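The groups around the reacting atoms can be read straight from the drawn step, `CCC(=O)[N-:7][N+:5](C)=[CH2:1].C[Se][CH:9]=[CH2:6]>>CCC(=O)[N:7]1[N:5](C)[CH2:1][CH2:6][C@@H:9]1[Se]C`. On the left, N7 carries a formal negative charge and a propanoyl group, N5 carries a formal positive charge and a methyl group, and C1 is a methylene end doubly bonded to N5. In the alkene, C9 carries the methylseleno group and C6 is the other methylene end. The chain of C1, N5 and N7 is the three-atom unit, and C6 with C9 is the two-atom unit. The new bonds are C1-C6 and N7-C9. C1-N5 drops to a single bond, and C6-C9 drops to a single bond. The product is a five-membered ring of N7, N5, C1, C6 and C9, in which the methylseleno group stands on C9, bonded next to N7 and its propanoyl group, and the methyl group stays on N5.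

As drawn, from left to right, this step is a 1,3-dipolar cycloaddition of an azomethine imine to an alkene.

The saddle point of this step is endo, with the methylseleno group as reference group. It and the minima on both sides were optimised at B3LYP-D3(BJ)/def2-SVP, and ωB97M-V/def2-TZVP and ωB97X-D/def2-SVP enter as single points on those geometries. What does a change of level do to the barrier of this one saddle point? How high is the barrier at each level? And what reaction energy belongs to each?

The setting, unless another is named: electronic energy, B3LYP-D3(BJ)/def2-SVP, the gas phase, with a barrier measured from the separated molecules. The shifts come before the barriers. From B3LYP-D3(BJ)/def2-SVP to ωB97M-V/def2-TZVP//B3LYP-D3(BJ)/def2-SVP the barrier, counted from the separated molecules, rises by 5.2 kcal/mol; both barriers are in electronic energy in the gas phase. For the other single-point level, from B3LYP-D3(BJ)/def2-SVP to ωB97X-D/def2-SVP//B3LYP-D3(BJ)/def2-SVP the barrier, counted from the separated molecules, rises by 2.8 kcal/mol; both barriers are in electronic energy in the gas phase. Now the barriers themselves: with the saddle point and the minima on both sides kept as optimised at B3LYP-D3(BJ)/def2-SVP, the barrier in electronic energy above the separated molecules in the gas phase comes to 3.4 kcal/mol at B3LYP-D3(BJ)/def2-SVP, 8.6 kcal/mol at ωB97M-V/def2-TZVP and 6.2 kcal/mol at ωB97X-D/def2-SVP.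

The closure of the ring comes with a reaction energy of -49.7 kcal/mol at B3LYP-D3(BJ)/def2-SVP in the gas phase, in electronic energy, between the separate, relaxed molecules of the two sides. Next stands a reaction energy of -50.6 kcal/mol at ωB97M-V/def2-TZVP//B3LYP-D3(BJ)/def2-SVP in the gas phase, in electronic energy, between the separate, relaxed molecules of the two sides. The third value is a reaction energy of -57.3 kcal/mol at ωB97X-D/def2-SVP//B3LYP-D3(BJ)/def2-SVP in the gas phase, in electronic energy, between the separate, relaxed molecules of the two sides.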